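The bond that has to be made in `C[C:1]#[N+:4][N-:5]/[C:6](C)=[N:9]/CC#N>>C[c:1]1[n:4][n:5][c:6](C)[n:9]1CC#N` is C1-N9, and the other changes are changes of bond order between atoms already joined. As drawn, from left to right, this step is a ring closure of an N-imidoyl nitrile imine to a 4H-1,2,4-triazole. No bond is gone on the product side. The reactant is an open chain with a formal positive charge on N4 and a formal negative charge on N5, and a triple bond joins C1 to N4. At one end of the chain, C1 bears a methyl group. At the other end, N9 is joined to C6 by a double bond and bears a cyanomethyl group, and C6 bears a second methyl group. The product is uncharged and holds a five-membered ring of three nitrogen atoms and two carbon atoms. In one Kekulé drawing of that ring, C1-N4 drops to a double bond, N5-C6 rises to a double bond and C6-N9 drops to a single bond. The new bond C1-N9 gives N9 three bonds to carbon: one to C1, one to C6 and one to the methylene carbon of the cyanomethyl group. N4 and N5 carry no substituent in the product. Reaction energies are differences between the reactant and the product, each at its lowest located minimum; electronic energies in the gas phase are used throughout; one set of geometries, optimised at B3LYP-D3(BJ)/def2-SVP, serves both levels. This step's reaction energy reads -51.3 kcal/mol at B3LYP-D3(BJ)/def2-SVP and -49.1 kcal/mol at B3LYP-D3(BJ)/def2-TZVP, a shift of +2.2 kcal/mol. Within the class, over 33 counted steps, the shift has its median at +1.2 kcal/mol; +1.0 kcal/mol to +2.2 kcal/mol holds eight of ten; among those counted, this step lies at the upper end of that span. For a further step of this class, the reaction energy at B3LYP-D3(BJ)/def2-TZVP is estimated as the one at B3LYP-D3(BJ)/def2-SVP plus 1.2 kcal/mol, with a margin of 1.0 kcal/mol (how far the span above reaches from its median); the margin is on the shift between the two levels alone, not on how accurate either level is. For this step the rule yields -51.3 kcal/mol plus 1.2 kcal/mol, that is -50.1 kcal/mol, where B3LYP-D3(BJ)/def2-TZVP gives -49.1 kcal/mol, a gap of 1.0 kcal/mol, inside the margin.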